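We start with the bonds that have to be made and broken, and we read them off the labelled reaction on the board: `FC(F)(F)c1cccc([C:8]2=[CH:6][CH2:9]O[CH2:5]2)c1>>FC(F)(F)c1cccc(-[c:8]2[cH:6][cH:9]o[cH:5]2)c1.[H][H]`. H9-H5 has to form. H9-C9 and C5-H5 have to break. That makes one bond formed and two bonds broken, and the two named hydrogens leave the ring as one molecule.

Let us look at what carries those hydrogens. The reactant, `FC(F)(F)c1cccc([C:8]2=[CH:6][CH2:9]O[CH2:5]2)c1`, holds a five-membered ring with one oxygen in it. Going round, the oxygen is bonded to C9 and to C5, C9 to C6, C6 to C8 by the drawn double bond, and C8 back to C5. H9 stands on C9 and H5 stands on C5, and each of those two carbons keeps a second hydrogen on the ring. C8 also carries a benzene ring with a trifluoromethyl group on it, and that substituent is still on C8 on the right-hand side. There we find `FC(F)(F)c1cccc(-c2ccoc2)c1` beside `[H][H]`.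

The ring keeps its five atoms, yet its bonds are redrawn. C9-C6 rises to a double bond. C8-C5 rises to a double bond. C6-C8 drops to a single bond.

As drawn, from left to right, this step is a loss of dihydrogen from a five-membered ring (a 1,4-elimination across the ring).

Three things are open for us. Where along the path does the transition state lie? How high does it stand? Do H9-C9 and C5-H5 change together, or does one go ahead of the other?

Before we walk the path, we fix our terms in the corner of the board. Barriers are counted from the minimum at the reactant end of the path; unless something else is named they are given in electronic energy, in the gas phase, at B3LYP-D3(BJ)/def2-SVP. Charges are IAO charges and bond orders are Wiberg bond orders in the IAO basis.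

Now the walk itself. We pick out one spot near the start of the stretch and look at three things there: the gap between H9 and H5, and the two bonds H9-C9 and C5-H5 that hold them. 1% into the stretch of the path in which the bonds change, the electronic energy at B3LYP-D3(BJ)/def2-SVP in the gas phase stands at 22.2 kcal/mol above the minimum at the reactant end of the path; H9-H5 is 1.67 Å long (bond order 0.04), H9-C9 is 1.17 Å long (0.87), C5-H5 is 1.16 Å long (0.87).

The next thing to look at is the saddle point: where does it sit along the stretch? The transition state comes at 38% of the stretch of the path in which the bonds change. Judged by how far the bond changes have come, the transition state is central.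

And how high does it stand? The calculation gives a barrier of 51.4 kcal/mol in electronic energy above the minimum at the reactant end of the path at B3LYP-D3(BJ)/def2-SVP in the gas phase. Beside it we write a barrier of 54.0 kcal/mol in electronic energy above the minimum at the reactant end of the path at ωB97M-V/def2-TZVP//B3LYP-D3(BJ)/def2-SVP in the gas phase.

We turn to the two bonds that have to break. Does one go and then the other, or do they go as a pair? Along the path H9-C9 and C5-H5 change together. How do they stand against each other at the saddle point itself? At the transition state, H9-C9 and C5-H5 are about equally far along. And where along the stretch does each pass its midpoint? H9-C9 is half changed at 37% of the stretch of the path in which the bonds change, and C5-H5 is half changed at 38% of that stretch.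

What about the profile as a whole: how many stages do we draw on the board? The path runs in one stage.

Past the top, the same three bonds stay in view. Does H9-H5 stand as a bond yet, and what remains of H9-C9 and C5-H5? 72% into the stretch of the path in which the bonds change, the electronic energy at B3LYP-D3(BJ)/def2-SVP in the gas phase stands at 36.4 kcal/mol above the minimum at the reactant end of the path; H9-H5 is 0.79 Å long (bond order 0.84), H9-C9 is 1.88 Å long (0.11), C5-H5 is 1.86 Å long (0.11). The point at 72% of that stretch is not the path's end: its energy stands 23.8 kcal/mol above the minimum at the product end of the path. The step has a reaction energy in electronic energy between the minima at the two ends of the path at B3LYP-D3(BJ)/def2-SVP in the gas phase that comes to 12.6 kcal/mol.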